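`C=C/[CH:7]=[CH:8]\[CH:4]=[CH:2]/[CH2:5]C(OC)OC>>C=C[CH2:7]/[CH:8]=[CH:4]\[CH:2]=[CH:5]\C(OC)OC`

`C=C/[CH:7]=[CH:8]\[CH:4]=[CH:2]/[CH2:5]c1ccc(F)cc1>>C=C[CH2:7]/[CH:8]=[CH:4]\[CH:2]=[CH:5]\c1ccc(F)cc1`

The pair shown is made of two reactions of a single class: from left to right as drawn, a [1,5]-sigmatropic hydrogen shift each time.

A single group separates the two reactions: C5 bears a dimethoxymethyl group in the dimethoxymethyl member and a 4-fluorophenyl group in the 4-fluorophenyl member. The left-hand side of each reaction is one open chain of seven carbon atoms, with a vinyl group at one end and C5 at the other. There C5 is a methylene carbon that holds H5 and the varied group. The right-hand side is again one open chain of seven carbon atoms. Here C7 is a methylene carbon that holds the former H5 and the vinyl group, and C5 is a doubly bonded chain end. For both members, H5-C7 forms and H5-C5 breaks. C5-C2 rises to a double bond, and C4-C8 rises to a double bond. C2-C4 drops to a single bond, and C8-C7 drops to a single bond. On each side the varied group stands directly on C5, an atom whose bonds change. In the dimethoxymethyl member, C5 is bonded to the carbon that carries the two methoxy groups. In the 4-fluorophenyl member, C5 is bonded to a carbon of the six-membered ring, and the fluorine stands further off, at the para position of that ring.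

What is compared throughout is the reaction energy at B3LYP-D3(BJ)/def2-SVP in the gas phase; the structures of reactants and products were optimised once, at B3LYP-D3(BJ)/def2-SVP, and their harmonic frequencies come from that level too; one definition serves both members: right-hand side less left-hand side, taken between the reactant and the product, each at its lowest located minimum; a difference of 1.0 kcal/mol or less is too close to call; above that, the lower reaction energy is the more negative or less positive one; in the zero-point-corrected energy each molecule's electronic energy is raised by the zero-point energy of its harmonic vibrations.

The dimethoxymethyl member's reaction energy in electronic energy amounts to 5.7 kcal/mol, the 4-fluorophenyl member's to 0.8 kcal/mol; the 4-fluorophenyl member's reaction energy is the lower of the two, by 4.9 kcal/mol.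

The reaction energies in the zero-point-corrected energy are 5.3 kcal/mol (the dimethoxymethyl member) and 0.5 kcal/mol (the 4-fluorophenyl member); the two differ by 4.8 kcal/mol, with the 4-fluorophenyl member the lower.

Run the 4-fluorophenyl member's reaction forwards and the dimethoxymethyl member's backwards, on paper: the energy of that exchange is the 4-fluorophenyl member's reaction energy less the dimethoxymethyl member's.

Between electronic energy and the zero-point-corrected energy the shifts in reaction energy are -0.4 kcal/mol for the dimethoxymethyl member, -0.3 kcal/mol for the 4-fluorophenyl member; the difference between the two changes by 0.1 kcal/mol, from -4.9 kcal/mol to -4.8 kcal/mol.

The count for this class covers 146 pairs built from 105 reactions: this change of the kind of energy shifts a reaction energy by 0.2 kcal/mol and the difference within a pair by 0.1 kcal/mol, median sizes; in eight pairs out of ten the difference changes by at most 0.2 kcal/mol; a lower member can be named in electronic energy in 81 pairs: in the zero-point-corrected energy the same member is lower in 74, the other in none, and the call is too close in 7; that count includes this pair.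

On a further pair from this class, take the difference as it stands in electronic energy and use that value in the zero-point-corrected energy: eight pairs out of ten stay within 0.2 kcal/mol; the lower member stays the lower in 74 of 81 pairs that can be ranked; the 0.1 kcal/mol of a difference compares with 0.2 kcal/mol for a reaction energy on its own: at least double; the counts compare one setting with the other and give no verdict on the harmonic treatment.

In this pair the difference changes by 0.1 kcal/mol, within the rule's 0.2 kcal/mol; the 4-fluorophenyl member stays the lower member, in electronic energy and in the zero-point-corrected energy.

How often such an estimate holds was counted on some computed cases of the class; for further cases it may hold less often.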